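`O=[C:6]=[CH:2]Cl.N#Cc1cccc([CH:4]=[O:8])c1>>N#Cc1cccc([C@@H:4]2[C@H:2](Cl)[C:6](=O)[O:8]2)c1`

`O=[C:6]=[CH:2]F.N#Cc1cccc([CH:4]=[O:8])c1>>N#Cc1cccc([C@H:4]2[C@@H:2](F)[C:6](=O)[O:8]2)c1`

As drawn, from left to right, either reaction is a [2+2] cycloaddition of a ketene with a carbonyl compound to a beta-lactone.

One atom is swapped between the two structures: the halogen on C2 of the ketene is chlorine in the chloro member and fluorine in the fluoro member. The halogen sits directly on C2, an atom that gains a bond to C4 as drawn. The ketene itself is a short chain: C2 carries one hydrogen and the halogen and is double-bonded to C6, and C6 is double-bonded to an unlabelled oxygen. The partner, the same molecule in both members, is a benzaldehyde with a cyano group on the benzene ring, meta to the aldehyde; its carbon C4 carries one hydrogen and is double-bonded to O8.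

In both members two new bonds form, C2-C4 and C6-O8. C2-C6 drops to a single bond, and C4-O8 drops to a single bond. Each product holds a ring of four atoms. That ring runs from C2 to C4 to O8 to C6 and back to C2, with the unlabelled oxygen as a carbonyl oxygen on C6 and the cyano-bearing benzene ring on C4. The chloro member's product has chlorine on C2, and the fluoro member's product has fluorine there.

No structure is optimised anew for either level: the geometries are those of B3LYP-D3(BJ)/def2-SVP; the numbers compared are electronic energies in the gas phase; either member's barrier starts from the separated molecules; gaps of 1.0 kcal/mol or less are left uncalled. The barriers at B3LYP/def2-SVP are 18.8 kcal/mol for the chloro member and 13.3 kcal/mol for the fluoro member; between the two lies a gap of 5.5 kcal/mol, the fluoro member being the lower. At B3LYP-D3(BJ)/def2-SVP one finds a barrier of 12.9 kcal/mol for the chloro member and of 7.9 kcal/mol for the fluoro member: the two lie 5.0 kcal/mol apart, and the fluoro member has the lower barrier. The change from B3LYP/def2-SVP to B3LYP-D3(BJ)/def2-SVP moves the chloro member's barrier by -5.9 kcal/mol and the fluoro member's by -5.4 kcal/mol; the gap, the fluoro member's barrier less the chloro member's, goes from -5.5 kcal/mol to -5.0 kcal/mol: a move of 0.5 kcal/mol. With 461 pairs of 357 reactions of this class counted, 5.6 kcal/mol is the median size of a barrier's move and 0.7 kcal/mol that of a gap's; eight of ten gaps move by 1.4 kcal/mol or less; 356 of the pairs have a gap that is called at B3LYP/def2-SVP: at B3LYP-D3(BJ)/def2-SVP the order is kept in 318 of these, turned round in 1 and too close to call in 37; this pair is one of those counted. Where a further pair of the class comes in, take the gap at B3LYP/def2-SVP as the estimate of the gap at B3LYP-D3(BJ)/def2-SVP, usually to within 1.4 kcal/mol; against a gap's 0.7 kcal/mol, a barrier's own median move is 5.6 kcal/mol: twice as much or more; what is counted is how the change of level carries through a pair, not the error of either level. This pair's own move of the gap, 0.5 kcal/mol, lies within the 1.4 kcal/mol of eight in ten; and the order stands: the lower barrier is the fluoro member's at B3LYP/def2-SVP and at B3LYP-D3(BJ)/def2-SVP.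

How often such an estimate holds was counted on some computed cases of the class; for further cases it may hold less often.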